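`C=C[N@+:2]1(C)[CH-:4][C@@H:6]1C(=O)O`

Start with the groups around the reacting atoms: you have a vinyl group and a methyl group on the ring nitrogen N2, a carboxylic acid group on C6, and a bare hydrogen on C4, in this step: `C=C[N@+:2]1(C)[CH-:4][C@@H:6]1C(=O)O>>C=C[N:2](C)/[CH:4]=[CH:6]/C(=O)O`. The steps of one class all share one pattern of changing bonds between the same elements; in this step a carbon-nitrogen bond breaks and a carbon-carbon single bond becomes a double bond; the members are steps that start from one molecule, taken from a public data set and computed anew. For the class it counts which bonds change and which of them share an atom, nothing else in the molecule; no member has more than 10 non-hydrogen atoms.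

What is the reactant? It is a three-membered ring of N2, C4 and C6, held by the bonds N2-C4, C4-C6 and N2-C6. Where are the charges? N2 has four bonds to carbon and carries the formal positive charge, and C4, its ring neighbour, carries the formal negative charge. The molecule as a whole is neutral. C6 bears one hydrogen besides the acid group, and both N2 and C6 are drawn as stereocentres.

Which bond goes? N2-C6 breaks, and the ring opens. What is new? C4-C6 rises to a double bond, drawn trans, with N2 on C4 and the acid group on C6, and each of these two carbons bears one hydrogen. N2 is now a neutral nitrogen with three bonds to carbon, and the product carries no formal charge and no stereocentre.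

The geometries come from B3LYP-D3(BJ)/def2-SVP; the barriers, electronic energies in the gas phase, count from the minimum at the reactant end of the path. At B3LYP/def2-SVP this step's barrier is 9.4 kcal/mol, at B3LYP-D3(BJ)/def2-SVP 9.9 kcal/mol: a move by +0.5 kcal/mol. That move has a median of +0.2 kcal/mol in its class (87 steps computed alike) and runs from -0.1 kcal/mol to +0.5 kcal/mol in eight of ten: this step lies at the upper edge of that span. The class's median move is small, +0.2 kcal/mol, so it is the allowance that counts; for a next step of this class computed alike, add the class's median to its barrier at B3LYP/def2-SVP and allow 0.3 kcal/mol either way for the barrier at B3LYP-D3(BJ)/def2-SVP: in the class itself that held for eight of ten or more of the steps. With nothing added this step's barriers at B3LYP/def2-SVP and at B3LYP-D3(BJ)/def2-SVP lie 0.5 kcal/mol apart; the sum with the median, 9.6 kcal/mol, is 0.3 kcal/mol off, within the allowance. This step is itself among the 87 steps counted.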